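Take the trifluoromethoxy member as drawn: `CO[C:8]([O:1][CH2:2][C:9](OC(F)(F)F)=[CH2:6])=[CH2:4]>>CO[C:8](=[O:1])[CH2:4][CH2:6][C:9](OC(F)(F)F)=[CH2:2]`. The dimethylcarbamoyl member has the same skeleton: `CO[C:8](=[CH2:4])[O:1][CH2:2][C:9](C(=O)N(C)C)=[CH2:6]>>CO[C:8]([CH2:4][CH2:6][C:9](C(=O)N(C)C)=[CH2:2])=[O:1]`. C8 carries a methoxy group and is bound to O1 and to the methylene end C4. O1 is bound to the methylene C2, C2 is bound to C9, and C9 is double-bonded to the methylene end C6. In the step, C4-C6 forms and O1-C2 breaks. The ring at the transition state has six atoms and is a chair in both members.

The one change is the group on C9: trifluoromethoxy in one member, dimethylcarbamoyl in the other. C9 stands next to C2 and C6, and as drawn no bond to C9 forms or breaks.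

The forecaster reasoned that a carbonyl at the centre of the allyl half would stabilise the delocalised transition state. The forecaster argued that the dimethylcarbamoyl group would stay conjugated with a double bond from start to end. The forecaster thought that the three fluorines would leave the trifluoromethoxy group mainly an inductive withdrawer, with scant stabilisation to offer. The forecaster concluded that the dimethylcarbamoyl member would have the lower barrier, and it guessed a figure for the gap between the two.

Energies are given in electronic energy at ωB97M-V/def2-TZVP//B3LYP-D3(BJ)/def2-SVP in the gas phase, unless something else is named, and a barrier is counted from the reactant at its lowest located minimum. On the order of the two barriers, the blind forecast that the dimethylcarbamoyl member would have the lower barrier holds: the barrier in electronic energy above the reactant at its lowest located minimum at ωB97M-V/def2-TZVP//B3LYP-D3(BJ)/def2-SVP in the gas phase for the trifluoromethoxy member, 26.0 kcal/mol, is higher than that for the dimethylcarbamoyl member, 21.8 kcal/mol. As for the size of the gap, the blind forecast of 2.0 kcal/mol for the gap by which the dimethylcarbamoyl member would lie below the other, both barriers taken in electronic energy above the reactant at its lowest located minimum at ωB97M-V/def2-TZVP//B3LYP-D3(BJ)/def2-SVP in the gas phase, came out 2.2 kcal/mol too small. In the calculation, the barrier in electronic energy above the reactant at its lowest located minimum at ωB97M-V/def2-TZVP//B3LYP-D3(BJ)/def2-SVP in the gas phase of the trifluoromethoxy member lies 4.2 kcal/mol above that of the dimethylcarbamoyl member.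

Now the two transition states. By bond order is meant the Wiberg bond order in the IAO basis, at B3LYP-D3(BJ)/def2-SVP. C2 is bound to C9, the carrier of the changed group, and the breaking bond at C2 is O1-C2. Here the share of its change in bond order that O1-C2 has made at the transition state of the trifluoromethoxy member, 45%, is larger than that at the transition state of the dimethylcarbamoyl member, 36%. At the other end of the ring stands C4-C6, and the two members are about the same in the mean share of their change in bond order that the two forming and breaking bonds have made and the share of its change in bond order that C4-C6 has made, all at the transition state. Within the members themselves, O1-C2 and C4-C6 are about equally far along at the transition state of the dimethylcarbamoyl member, and at the transition state of the trifluoromethoxy member, C4-C6 is less advanced than O1-C2. One figure tells how evenly the bonds change: the synchronicity at the transition state of the trifluoromethoxy member, 0.77, is smaller than that at the transition state of the dimethylcarbamoyl member, 0.94. Along the path, the transition state is early in both members.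

Then comes the end of the step, where the reaction energy in electronic energy between the separate, relaxed molecules of the two sides at ωB97M-V/def2-TZVP//B3LYP-D3(BJ)/def2-SVP in the gas phase for the dimethylcarbamoyl member, -39.1 kcal/mol, and that for the trifluoromethoxy member, -39.1 kcal/mol, are about the same. The two members also come to a second pair of barriers, and here the barrier in electronic energy above the reactant at its lowest located minimum at B3LYP-D3(BJ)/def2-SVP in the gas phase for the dimethylcarbamoyl member, 18.0 kcal/mol, is lower than that for the trifluoromethoxy member, 22.0 kcal/mol.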